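`C[C:9]1=[C:2](c2ccccn2)[CH2:6][CH:3]=[CH:7][CH2:10]1`

C9 bears a methyl group and lies next to the reacting carbon C10; C2 bears a pyridine ring, attached through the carbon next to its nitrogen, and lies next to the reacting carbon C6: `C[C:9]1=[C:2](c2ccccn2)[CH2:6][CH:3]=[CH:7][CH2:10]1>>C[c:9]1[c:2](-c2ccccn2)[cH:6][cH:3][cH:7][cH:10]1.[H][H]`. The step drawn here, read from left to right, is a loss of dihydrogen from a cyclohexa-1,4-diene to an arene. The reactant has one six-membered carbon ring besides the pyridine ring. That carbon ring carries its two double bonds at C2-C9 and C3-C7, and its two saturated positions, C6 and C10, stand opposite each other and each bear two hydrogens. C6 is bonded to C2 and C3, and C10 is bonded to C9 and C7. Of the hydrogens on these carbons, H6 on C6 and H10 on C10 are the reacting ones. On the product side, H6-C6 and C10-H10 are gone, and H6-H10 is the new bond, which makes up the dihydrogen molecule. The other product is a biaryl: a benzene ring with the methyl group on C9, the pyridine ring on the neighbouring C2, and one hydrogen each on C6, C3, C7 and C10. The two levels differ in how the energy is computed, not in the structures: the geometries are those of B3LYP-D3(BJ)/def2-SVP; by reaction energy is meant the difference between the separate, relaxed molecules of the two sides; all energies are electronic energies in the gas phase. At B3LYP-D3(BJ)/def2-SVP this step's reaction energy is -1.1 kcal/mol; at B3LYP-D3(BJ)/def2-TZVP it is -2.8 kcal/mol; the shift is -1.7 kcal/mol. For this class (117 counted steps), the median shift is -1.9 kcal/mol and eight of ten fall between -2.1 kcal/mol and -1.6 kcal/mol; this step is among those counted and lies inside that span. With a further step of this class in hand, the class's rule gives that step's reaction energy at B3LYP-D3(BJ)/def2-TZVP as the one at B3LYP-D3(BJ)/def2-SVP less 1.9 kcal/mol, allowing 0.3 kcal/mol (how far that span reaches from its median); the margin is on the shift between the two levels alone, not on how accurate either level is. Applied to this step, the rule turns -1.1 kcal/mol into -3.0 kcal/mol (less 1.9 kcal/mol); the value computed at B3LYP-D3(BJ)/def2-TZVP is -2.8 kcal/mol, 0.2 kcal/mol away, inside the margin.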